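`C[C:6]([O:1][C@H:8](C(N)=O)[CH:9]=[CH2:7])=[CH2:4]`

One bond has to be made and one has to be broken: C4-C7 forms and O1-C8 breaks. The reactant `C[C:6]([O:1][C@H:8](C(N)=O)[CH:9]=[CH2:7])=[CH2:4]` carries two terminal methylene ends. C4 is the methylene end of the enol ether, attached to C6, and C6 holds both a methyl group and the ether oxygen O1. C7 is the methylene end of the vinyl group, attached to C9, and C9 is bonded to the stereocentre C8, which bears O1 and the primary amide group. The chain C4, C6, O1, C8, C9, C7 is therefore continuous, and joining its two ends while cutting it at O1-C8 moves every multiple bond by one position. C6-O1 rises to a double bond and C4-C6 drops to a single bond, which turns the enol ether into a methyl ketone. C8-C9 rises to a double bond and C9-C7 drops to a single bond, which places the new alkene next to the amide group. The result is `C[C:6](=[O:1])[CH2:4][CH2:7]/[CH:9]=[CH:8]\C(N)=O`.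

At the saddle point the reacting atoms form a ring of six atoms, and the optimised structure is a boat, with the amide carbonyl group s-cis to the developing C8-C9 double bond. How high does this saddle point lie above the reactant, and how does the answer depend on the level chosen for the energy? For all energies that come next, the level is B3LYP-D3(BJ)/def2-SVP in the gas phase and the energies are given in electronic energy, unless something else is named; a barrier is counted from the reactant at its lowest located minimum. The saddle point and the minima on both sides were optimised at that level alone, and every other level is a single point on those geometries.

The geometry's own level yields a barrier in electronic energy above the reactant at its lowest located minimum at B3LYP-D3(BJ)/def2-SVP in the gas phase that comes to 27.2 kcal/mol. The energy balance of the step is a reaction energy in electronic energy between the separate, relaxed molecules of the two sides at B3LYP-D3(BJ)/def2-SVP in the gas phase that comes to -24.4 kcal/mol.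

What does the dispersion term contribute? With the term left out, the calculation finds a barrier in electronic energy above the reactant at its lowest located minimum at B3LYP/def2-SVP//B3LYP-D3(BJ)/def2-SVP in the gas phase that comes to 29.8 kcal/mol. Stated as a difference, at B3LYP-D3(BJ)/def2-SVP, in electronic energy, the D3(BJ) dispersion term lowers the barrier, counted from the reactant at its lowest located minimum, by 2.6 kcal/mol.

Next the basis set is exchanged, and on the same geometries the result is a barrier in electronic energy above the reactant at its lowest located minimum at B3LYP-D3(BJ)/6-31G(d)//B3LYP-D3(BJ)/def2-SVP in the gas phase that comes to 25.7 kcal/mol. In terms of the shift, set against B3LYP-D3(BJ)/def2-SVP, B3LYP-D3(BJ)/6-31G(d)//B3LYP-D3(BJ)/def2-SVP lowers the barrier, counted from the reactant at its lowest located minimum, by 1.5 kcal/mol, both in electronic energy in the gas phase.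

Then comes a level with another functional and the original basis set, for which the computed value is a barrier in electronic energy above the reactant at its lowest located minimum at PBE0-D3(BJ)/def2-SVP//B3LYP-D3(BJ)/def2-SVP in the gas phase that comes to 31.0 kcal/mol. Here set against B3LYP-D3(BJ)/def2-SVP, PBE0-D3(BJ)/def2-SVP//B3LYP-D3(BJ)/def2-SVP raises the barrier, counted from the reactant at its lowest located minimum, by 3.7 kcal/mol, both in electronic energy in the gas phase.

The remaining level differs in both functional and basis set, and there the saddle point stands at a barrier in electronic energy above the reactant at its lowest located minimum at ωB97M-V/def2-TZVP//B3LYP-D3(BJ)/def2-SVP in the gas phase that comes to 35.0 kcal/mol. For this level, set against B3LYP-D3(BJ)/def2-SVP, ωB97M-V/def2-TZVP//B3LYP-D3(BJ)/def2-SVP raises the barrier, counted from the reactant at its lowest located minimum, by 7.8 kcal/mol, both in electronic energy in the gas phase.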